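`C#[C:7][CH:5](C)[N:3](C)[C:1](C)=O`

Which bonds between C1, N3, C5 and C7 have to be made and broken in `C#[C:7][CH:5](C)[N:3](C)[C:1](C)=O>>C/[N:3]=[CH:5]\C.C#[C:7][C:1](C)=O`, and where does the barrier of this step stand among its like?

In this step, as in every member of its class, a carbon-carbon bond forms, a carbon-carbon bond breaks, a carbon-nitrogen bond breaks and a carbon-nitrogen single bond becomes a double bond; the members are steps that start from one molecule, all from two public data sets and recomputed here. For the class it counts which bonds change and which of them share an atom, nothing else in the molecule; no member has more than 10 non-hydrogen atoms.

The bond C1-C7 has to form, C5-C7 and N3-C1 have to break, and C5-N3 rises to a double bond. The reactant is one open-chain molecule, an amide. Its nitrogen N3 carries a methyl group, the carbonyl carbon C1 and the carbon C5. C1 bears a methyl group and a double bond to oxygen. C5 bears a hydrogen, a methyl group and C7, and C7 is the inner carbon of a terminal alkyne, joined by a triple bond to the end carbon, which bears a hydrogen. At the saddle point the reacting atoms C1, N3, C5 and C7 form a ring of four atoms. The products are two separate molecules. One is an imine, new in its carbon-nitrogen double bond: C5 now bears a hydrogen and a methyl group beside N3, and N3 bears a methyl group beside C5. The other is an ynone, new in its C1-C7 bond: the carbonyl carbon C1 now bears the alkyne where it bore N3.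

Counted from the minimum at the reactant end of the path: electronic energies, gas phase, geometries from B3LYP-D3(BJ)/def2-SVP throughout. The barrier of this step: 80.8 kcal/mol at M06-2X/def2-TZVP; 79.4 kcal/mol at ωB97M-V/def2-TZVP; the move, -1.4 kcal/mol. That move has a median of -0.3 kcal/mol in its class (162 steps computed alike) and runs from -1.4 kcal/mol to +1.0 kcal/mol in eight of ten: this step lies at the lower edge of that span. A small median move, -0.3 kcal/mol: the allowance is what to mind; for a next step computed alike expect the barrier at ωB97M-V/def2-TZVP within 1.3 kcal/mol of its barrier at M06-2X/def2-TZVP plus the class's median: in the class itself that held for eight of ten or more of the steps. On this step itself the barrier at M06-2X/def2-TZVP lies 1.4 kcal/mol from the one at ωB97M-V/def2-TZVP; the median added brings it to 80.5 kcal/mol, 1.1 kcal/mol away: within the allowance. This step belongs to the 162 steps counted.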